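`O=[CH:1]O.N/[N:7]=[CH:6]\O`

The bonds to be made and broken run among C1, C6, N7 and H1 in `O=[CH:1]O.N/[N:7]=[CH:6]\O>>N[NH:7][CH:6](O)[C:1](=O)O`. A carbon-carbon bond forms, a hydrogen-nitrogen bond forms, a carbon-hydrogen bond breaks and a carbon-nitrogen double bond becomes a single bond: this pattern the step shares with the other members of its class, steps that start from two molecules, all from a public data set, all recomputed alike. Of a structure only the changing bonds, and which of them have an atom in common, decide on membership; 10 non-hydrogen atoms is the largest member's size.

One molecule is formic acid, `O=[CH:1]O`. Its carbon, C1, carries a doubly bonded oxygen, a hydroxyl group and the hydrogen H1, and that hydrogen is the one that has to leave carbon. The other molecule, `N/[N:7]=[CH:6]\O`, is a short chain of two nitrogens and one carbon. Its carbon, C6, carries a hydroxyl group and one hydrogen of its own and is doubly bonded to N7, and N7 carries an amino group, the second nitrogen of the chain. C1-H1 breaks, and H1 goes over to nitrogen as the new bond N7-H1. C1 joins the other molecule through the new bond C6-C1. C6-N7 drops to a single bond. At the saddle point C1, C6, N7 and H1 form a ring of four atoms. The product, `N[NH:7][CH:6](O)[C:1](=O)O`, is a carboxylic acid: C1 now bears C6 in place of H1, C6 bears the acid carbon, and N7 bears the former H1 beside the amino group.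

Gas phase, electronic energies, barriers from the separated molecules; the geometries come from B3LYP-D3(BJ)/def2-SVP. Between M06-2X/def2-TZVP and ωB97M-V/def2-TZVP this step's barrier moves by -0.8 kcal/mol: from 66.0 kcal/mol to 65.2 kcal/mol. Over 76 steps of the class, computed alike, that change has a median of -0.9 kcal/mol; its middle eight tenths run from -1.6 kcal/mol to +0.5 kcal/mol: this step lies inside that span. Here the allowance outweighs the class's median move, -0.9 kcal/mol; for a next step of this class computed alike, add the class's median to its barrier at M06-2X/def2-TZVP and allow 1.4 kcal/mol either way for the barrier at ωB97M-V/def2-TZVP: in the class itself that held for eight of ten or more of the steps. On this step itself the barrier at M06-2X/def2-TZVP lies 0.8 kcal/mol from the one at ωB97M-V/def2-TZVP; the median added brings it to 65.1 kcal/mol, 0.1 kcal/mol away: within the allowance. This step is one of the 76 steps counted.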